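In `N(C1=NN([C@@H](S1)c1[c:5]([Cl:8])nc2c(Cl)cccc2c1)C(C)=O)(C(=O)C)C1CCCC1.c1cc[n-:2]n1>>C1C(N(C2=NN([C@H](c3cc4cccc(Cl)c4n[c:5]3-[n:2]3cccn3)S2)C(C)=O)C(C)=O)CCC1.[Cl-:8]`, two bonds change: C5-N2 forms and C5-Cl8 breaks. As drawn, the step is an attack of an anionic nucleophile at a halogen-bearing aromatic carbon.

The structures say what surrounds these atoms. The substrate carries two six-membered rings fused to one another, one of them holding a ring nitrogen, and a five-membered ring of sulfur, two nitrogens and two carbons hangs on that same ring. C5 stands directly beside the ring nitrogen and bears Cl8; its other ring neighbour bears the five-membered ring. A second chlorine sits on the other six-membered ring, and it stays in place in the product. The pyrazolide brings N2, which holds the formal negative charge and stands next to the second nitrogen of its ring.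

What does the transition state look like? How close have C5 and N2 come there, and how much has C5-Cl8 stretched? The bond to chlorine in the substrate has C5-Cl8 at 1.74 Å in the path's first minimum. Set beside that, the calculation returns C5-N2 measuring 2.05 Å and C5-Cl8 at 1.78 Å at the transition state. The new bond itself shows a C5-N2 length of 1.41 Å at the path's product end.

Distances alone leave open how far each bond has changed at the transition state. For that question, Wiberg bond orders and charges stem from GFN2-xTB. The computed structure has a bond order of 0.35 for C5-N2 at the saddle, beside a bond order of 0.91 for C5-Cl8. And which partner gives up charge? The pyrazolide has given up charge at the saddle point, and the substrate has taken up charge at the saddle point.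

Now to the energies, where counting starts at the complex of both partners, with gas-phase electronic energy, except where stated. The energies and geometries were taken from OrbMol v2 (a neural network potential). How high is the step? The computation returns a barrier of 5.2 kcal/mol. And where does the step finish, once the chloride has left C5? The answer is a reaction energy of -37.1 kcal/mol between the path's two minima, with the products together as one complex. The barrier rests on a single initial conformer. The potential was built to copy ωB97M-V with def2-TZVPD. To agree with DFT on steps of this kind, the energy of the saddle point was lowered by three tenths of a kcal/mol.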